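What could anyone know before the calculation? The forecaster saw the two structures, the bonds that change, the level and the medium. It saw no number of the calculation: no energy, no length, no charge. What, then, do the structures themselves show? The reaction as drawn is `Br[C:3](=[CH2:2])[CH:8]=[O:6].CO[C:4]1=[CH:1]CCCC1>>CO[C@:4]12CCCC[C@H:1]1[CH2:2][C:3](Br)=[CH:8][O:6]2`.

The step drawn here, read from left to right, is a hetero-Diels-Alder reaction of a heterodiene with an alkene. The ring that holds the reacting double bond sits under the diene's two inner atoms, and the group on that ring's reacting carbon points away from them.

Partner A is `[CH2:2]=[C:3](Br)[CH:8]=[O:6]`, which bears C2, C3, O6 and C8, and partner B is `CO[C:4]1=[CH:1]CCCC1`, which bears C1 and C4. Partner A carries a bromine on C3 and ends in a carbonyl group, C8 bonded to O6. Partner B carries a methoxy group on C4, and C1 and C4 are the two ring carbons of its double bond. Two bonds must form, C2-C1 and O6-C4. In the drawing, C3-C8 rises to a double bond, while C2-C3, C8-O6 and C1-C4 each drop to a single bond. The product holds a new ring of six atoms with one oxygen in it.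

The forecaster reasoned that the carbonyl and the bromine would make partner A electron-poor. It reasoned that the methoxy oxygen would make partner B electron-rich by pushing density onto C1. The forecaster expected C1 to attack C2 and O6 to end up on C4, where a positive charge would develop. It judged that C2-C1 should be well formed at the saddle point, while O6-C4 should still be long. The forecaster argued that the methoxy group should stabilise the charge on C4 and that the bromine should stabilise the negative charge on the oxygen side. It expected a penalty from the substituents on C1 and C4 to work against that help. The forecaster concluded with one figure for the barrier and one length for each forming bond. The forecaster inferred an early saddle point because O6-C4 would be little formed and the reacting double bonds only partly disrupted.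

What has to be known first is how close the reacting atoms stand at the saddle point. For the carbon-carbon pair, the optimised structure has a C2-C1 distance of 1.95 Å at the transition state. The forecast of 2.05 Å for C2-C1 is 0.10 Å longer than the calculated value and counts as a hit.

What of O6-C4, the bond that closes the new ring? In the calculation the saddle point shows an O6-C4 distance of 3.08 Å. The forecast of 2.75 Å for O6-C4 is 0.33 Å shorter than the calculated value.

Where do these two bonds end up? The computed path closes on a C2-C1 distance of 1.54 Å at the product end of the path and an O6-C4 distance of 1.44 Å.

A distance is one measure of a bond, and a bond order is another. Charges are IAO charges and bond orders are Wiberg bond orders in the IAO basis, at B3LYP-D3(BJ)/def2-SVP. The saddle point carries C2-C1 with a bond order of 0.52 at the transition state and O6-C4 with a bond order of 0.05. And the bonds of the two starting molecules? The same structure has C2-C3 with a bond order of 1.36, C8-O6 with a bond order of 1.62 and C1-C4 with a bond order of 1.33. Beside them stands C3-C8 with a bond order of 1.26.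

How far has each new bond come? C2-C1 has made 51% of its change in bond order, and O6-C4 has made 5% of its change in bond order. The two forming bonds have made 28% of their change in bond order on average. The blind forecast that the transition state would be early holds: the saddle point is early.

Is there an intermediate to reckon with on the way? The path runs in two stages through a single transition state, with no minimum between them. Along the path O6-C4 lags behind C2-C1.

One more thing has to be known of the separate molecules: how their frontier orbitals line up. The calculation places the HOMO of partner B at -6.0 eV at B3LYP-D3(BJ)/def2-SVP and the LUMO of partner A at -2.4 eV at B3LYP-D3(BJ)/def2-SVP. The gap from the HOMO of partner A to the LUMO of partner B at B3LYP-D3(BJ)/def2-SVP, 8.1 eV, is larger than the gap from the HOMO of partner B to the LUMO of partner A at B3LYP-D3(BJ)/def2-SVP, 3.6 eV.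

That leaves the energies, the part no structure can settle by inspection. What follows is electronic energy at ωB97M-V/def2-TZVP on geometries from B3LYP-D3(BJ)/def2-SVP in the gas phase, with each barrier counted from the separated molecules, wherever nothing else is named. How do the two ends of the step compare? The computed answer is a reaction energy that comes to -37.8 kcal/mol in electronic energy between the separate, relaxed molecules of the two sides at ωB97M-V/def2-TZVP//B3LYP-D3(BJ)/def2-SVP in the gas phase.

And how high is the pass between them? The climb to the saddle point comes out as a barrier of 17.6 kcal/mol in electronic energy above the separated molecules at ωB97M-V/def2-TZVP//B3LYP-D3(BJ)/def2-SVP in the gas phase. The blind forecast of 18.0 kcal/mol for the barrier in electronic energy above the separated molecules at ωB97M-V/def2-TZVP//B3LYP-D3(BJ)/def2-SVP in the gas phase lies 0.4 kcal/mol over the calculated value and counts as a hit.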